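Notes to self, cycloaddition of `Br[c:2]1[cH:7][cH:4]o[cH:3]1` with `[CH2:8]=[C:1](C)C#N`. Start with the ring in which everything happens: at the saddle point the reacting atoms C1, C4, C7, C2, C3 and C8 form a ring of six, and the approach is exo. With labels the step is `Br[c:2]1[cH:7][cH:4]o[cH:3]1.C[C:1](C#N)=[CH2:8]>>C[C@:1]1(C#N)[C@H:4]2O[C@H:3]([C:2](Br)=[CH:7]2)[CH2:8]1`.

Reading the drawn structures. The furan `Br[c:2]1[cH:7][cH:4]o[cH:3]1` carries bromine on C2; C3 and C4 are the two carbons next to the ring oxygen. The alkene `C[C:1](C#N)=[CH2:8]` has the methyl and the cyano group on C1, and C8 is the methylene end. Two bonds form: C4-C1 is a new bond, and C3-C8 is a new bond. Inside the furan, C4-C7 drops to a single bond and C2-C3 drops to a single bond, while C7-C2 rises to a double bond. In the alkene, C1-C8 drops to a single bond. The product `C[C@@:1]1(C#N)[CH2:8][C@@H:3]2O[C@H:4]1[CH:7]=[C:2]2Br` keeps the oxygen as a bridge between C3 and C4, with bromine still on C2.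

The saddle point and the minima on both sides were optimised at B3LYP-D3(BJ)/def2-SVP in the gas phase. The two other levels are single points on those same structures.

Questions to keep in view. How high is the barrier at the geometry's own level? What does each of the other two levels make of the same saddle point? Which way does each shift go, and by how much? And what does each level say about the reaction energy?

Convention for what comes now: barriers are counted from the separated molecules; unless something else is named they are given in electronic energy, in the gas phase, at B3LYP-D3(BJ)/def2-SVP.

At the geometry's own level the optimised structures yield a 15.3 kcal/mol barrier in electronic energy above the separated molecules at B3LYP-D3(BJ)/def2-SVP in the gas phase. Beside it stands a reaction energy of -9.8 kcal/mol in electronic energy between the separate, relaxed molecules of the two sides at B3LYP-D3(BJ)/def2-SVP in the gas phase.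

Next level. The single points come out as a 19.7 kcal/mol barrier in electronic energy above the separated molecules at M06-2X/def2-TZVP//B3LYP-D3(BJ)/def2-SVP in the gas phase. Against the starting level, in electronic energy in the gas phase, the change from B3LYP-D3(BJ)/def2-SVP to M06-2X/def2-TZVP//B3LYP-D3(BJ)/def2-SVP raises the barrier, counted from the separated molecules, by 4.4 kcal/mol. For the two sides of the step this level has a reaction energy of -11.2 kcal/mol in electronic energy between the separate, relaxed molecules of the two sides at M06-2X/def2-TZVP//B3LYP-D3(BJ)/def2-SVP in the gas phase.

Third level. Here the calculation finds a 21.4 kcal/mol barrier in electronic energy above the separated molecules at ωB97X-D/def2-TZVP//B3LYP-D3(BJ)/def2-SVP in the gas phase. The energy of the step is a reaction energy of -12.0 kcal/mol in electronic energy between the separate, relaxed molecules of the two sides at ωB97X-D/def2-TZVP//B3LYP-D3(BJ)/def2-SVP in the gas phase. As for the shift, in electronic energy in the gas phase, the change from B3LYP-D3(BJ)/def2-SVP to ωB97X-D/def2-TZVP//B3LYP-D3(BJ)/def2-SVP raises the barrier, counted from the separated molecules, by 6.0 kcal/mol.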